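What sits on the reacting atoms? In `CC[C:9]#[N+:8][CH2-:1]` the bare methylene carbon C1 bears the formal negative charge and N8 the formal positive one, while C9 on the far side of N8 carries an ethyl group. In `Cl[C:3]#[CH:5]` the triple bond joins C3, which bears the chlorine, to C5, which bears a hydrogen.

Which carbon goes to which end? Each end of the first molecule must join a carbon of the second, and that can happen in two ways. On the path named substituted carbon at unsubstituted carbon, C9 bonds to C5 and C1 bonds to C3: `CC[C:9]#[N+:8][CH2-:1].Cl[C:3]#[CH:5]>>CC[C:9]1=[N:8][CH2:1][C:3](Cl)=[CH:5]1`. On the path named substituted carbon at substituted carbon, C9 bonds to C3 and C1 bonds to C5: `CC[C:9]#[N+:8][CH2-:1].Cl[C:3]#[CH:5]>>CC[C:9]1=[N:8][CH2:1][CH:5]=[C:3]1Cl`. Each path closes a five-membered ring, `CCC1=NCC(Cl)=C1` in the one case and `CCC1=NCC=C1Cl` in the other.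

What would one expect from the structures alone? The forecaster reasoned that C1 would be the reactive end of the dipole and would lead in bond formation. It thought that the chlorine would place the empty-orbital amplitude on C3 and make that carbon the more electrophilic one. The forecaster argued that pairing C1 with C3 would also keep the ethyl group and the chlorine on separate forming bonds. The forecaster expected that the path forming C1-C3 and C9-C5 would have the lower barrier.

Energies are given in electronic energy at ωB97M-V/def2-TZVP//B3LYP-D3(BJ)/def2-SVP in the gas phase and a barrier is counted from the separated molecules, unless something else is named. On the two barriers, the blind forecast that the substituted carbon at unsubstituted carbon path would have the lower barrier does not hold: the barrier in electronic energy above the separated molecules at ωB97M-V/def2-TZVP//B3LYP-D3(BJ)/def2-SVP in the gas phase on the substituted carbon at substituted carbon path, 6.7 kcal/mol, and that on the substituted carbon at unsubstituted carbon path, 7.2 kcal/mol, are about the same.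

By bond order is meant the Wiberg bond order in the IAO basis, by charge the IAO charge, at B3LYP-D3(BJ)/def2-SVP. With that settled, what do the two transition states look like? C9-C5 at the transition state of the substituted carbon at unsubstituted carbon path, 2.55 Å, is longer than C1-C3, 2.49 Å, and C1-C3 and C9-C5 are about equally far along at the transition state of the substituted carbon at unsubstituted carbon path. In the other pairing, C1-C5 at the transition state of the substituted carbon at substituted carbon path, 2.74 Å, is longer than C9-C3, 2.38 Å, and at the transition state of the substituted carbon at substituted carbon path, C9-C3 and C1-C5 are about equally far along. The forecaster's guess that C1 would lead in bond formation does not hold on this path. The transition state is early in both paths.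

How far apart are the two barriers? The barrier in electronic energy above the separated molecules at ωB97M-V/def2-TZVP//B3LYP-D3(BJ)/def2-SVP in the gas phase of the substituted carbon at unsubstituted carbon path and that of the substituted carbon at substituted carbon path lie 0.5 kcal/mol apart, which counts as about the same. In the calculation, the substituted carbon at substituted carbon path and the substituted carbon at unsubstituted carbon path lie too close to name a winner.

What do the charges show at the saddle points? The two paths are about the same in the charge on C9 and the charge on C1, all at the transition state. The alkyne carbons are next. One pairing has -0.25 e on C5 at the transition state of the substituted carbon at unsubstituted carbon path and -0.14 e on C3. The other has -0.12 e on C3 at the transition state of the substituted carbon at substituted carbon path and -0.28 e on C5.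

And the two products? The reaction energy in electronic energy between the separate, relaxed molecules of the two sides at ωB97M-V/def2-TZVP//B3LYP-D3(BJ)/def2-SVP in the gas phase on the substituted carbon at substituted carbon path, -104.7 kcal/mol, and that on the substituted carbon at unsubstituted carbon path, -104.6 kcal/mol, are about the same.

A further pair of barriers remains to be set beside these. The calculation also has a barrier of 4.9 kcal/mol in electronic energy above the separated molecules at B3LYP-D3(BJ)/def2-SVP in the gas phase on the substituted carbon at unsubstituted carbon path. Its partner is a barrier of 3.9 kcal/mol in electronic energy above the separated molecules at B3LYP-D3(BJ)/def2-SVP in the gas phase on the substituted carbon at substituted carbon path.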